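`C[N:7]1[C:9](=O)[N:2](O)C[C:1]1=O`

Let us draw the ring in which everything happens: the reacting atoms C1, N2, C9 and N7 make a ring of four atoms at the transition state. In the starting molecule `C[N:7]1[C:9](=O)[N:2](O)C[C:1]1=O` these atoms belong to a five-membered ring. N7 carries the methyl group and is bonded to both carbonyl carbons, C1 and C9. N2 carries the hydroxyl group and is bonded to C9 and to the methylene carbon, and that methylene carbon is bonded in turn to C1.

Now the products. We get `O=[C:1]1C[N:2]1O`, a three-membered ring, and `C[N:7]=[C:9]=O`, which leaves with the methyl group on N7. So we can read off the bookkeeping. N2-C1 forms and closes the small ring. N7-C1 breaks. N2-C9 breaks. One bond forms and two bonds break, all in the same step.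

What do we want to know? Where along the path does the transition state lie? In which order do the three bonds change? And how high is the climb?

Two conventions go on the board while we still have room. For the energies, the level is B3LYP-D3(BJ)/def2-SVP in the gas phase and the energies are given in electronic energy, unless something else is named; a barrier is counted from the minimum at the reactant end of the path. For the bonds, by bond order is meant the Wiberg bond order in the IAO basis, by charge the IAO charge.

We start at the reactant end of the stretch and look at the three distances across and around our four atoms. In the calculation, at 1% of the stretch of the path in which the bonds change the electronic energy at B3LYP-D3(BJ)/def2-SVP in the gas phase is 38.8 kcal/mol above the minimum at the reactant end of the path, with N2-C1 at 2.13 Å (bond order 0.04), N7-C1 at 1.50 Å (0.93), N2-C9 at 1.36 Å (1.11).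

Next we walk on to the top of the profile. Where is it? The computed path says that the transition state comes at 51% of the stretch of the path in which the bonds change. There we look at the same three contacts again, the closing one across the ring and the two that have to let go: at 51% of the stretch of the path in which the bonds change the electronic energy at B3LYP-D3(BJ)/def2-SVP in the gas phase is 87.8 kcal/mol above the minimum at the reactant end of the path, with N2-C1 at 1.58 Å (bond order 0.66), N7-C1 at 2.30 Å (0.19), N2-C9 at 1.54 Å (0.74).

Now the question of sequence. We have two breaking bonds, one at each end of the departing fragment, and one closing bond between them. Which goes when? For the two bonds at C1, along the path N7-C1 changes before N2-C1. For the two bonds at N2, along the path N2-C1 changes before N2-C9.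

That leaves the height. The optimised saddle point stands for a barrier of 87.8 kcal/mol in electronic energy above the minimum at the reactant end of the path at B3LYP-D3(BJ)/def2-SVP in the gas phase. With the energy taken again on the same geometries, we obtain a barrier of 88.2 kcal/mol in electronic energy above the minimum at the reactant end of the path at ωB97M-V/def2-TZVP//B3LYP-D3(BJ)/def2-SVP in the gas phase.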